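What does this step turn its two molecules into, and how far is its reaction energy corrected? The bonds change in a ring of six reacting atoms, and the step as drawn is `CO[c:9]1[cH:2][cH:6]o[cH:3]1.COC[CH:1]=[O:5]>>COC[C@@H:1]1[C@H:6]2O[C@H:3]([C:9](OC)=[CH:2]2)[O:5]1`. The step drawn here, read from left to right, is a hetero-Diels-Alder reaction of a diene with a heterodienophile. The ring is made up of C3, C9, C2 and C6 from one molecule and C1 and O5 from the other. The diene is `CO[c:9]1[cH:2][cH:6]o[cH:3]1`, a furan with a methoxy group on C9. Its ring oxygen links C3 and C6, the two ends of the diene. The heterodienophile is `COC[CH:1]=[O:5]`, methoxyacetaldehyde, whose carbonyl group is C1-O5, with a methoxymethyl group on C1. The right side holds one molecule, `COC[C@H:1]1[O:5][C@@H:3]2O[C@H:6]1[CH:2]=[C:9]2OC`, a bridged bicycle in which the furan's oxygen spans a new six-membered ring. Two bonds are new: C6-C1 joins the aldehyde carbon to one end of the diene, and C3-O5 joins the aldehyde oxygen to the other. No bond is lost outright. C1-O5 drops to a single bond. C6-C2 drops to a single bond. C9-C3 drops to a single bond. C2-C9 rises to a double bond, and this double bond carries the methoxy group at C9. C3 now bears two oxygens, the former ring oxygen of the furan and O5. The geometries, the harmonic frequencies and the energies all come from one level, B3LYP-D3(BJ)/def2-SVP in the gas phase; for both reaction energies the reactant side's energy is taken off the product side's: a difference between the separate, relaxed molecules of the two sides; the class is one in which two molecules become one. A correction of +4.2 kcal/mol leads from this step's reaction energy of -1.7 kcal/mol in electronic energy to 2.5 kcal/mol with zero-point energy. Joining two molecules into one turns part of their free motion into vibrations; each vibration holds zero-point energy even at absolute zero, and the product side carries more of that energy. Taking every class together, over 22,029 computed steps in which two molecules become one, none larger than 28 non-hydrogen atoms, the median of the corrections is +4.5 kcal/mol and four in five fall between +3.4 kcal/mol and +5.6 kcal/mol; a step of an unknown class can go by this: add 4.5 kcal/mol to its electronic reaction energy, give or take 1.1 kcal/mol. That count is mostly of cycloadditions, though, and a whole class of any kind can lie outside its margin. For the 648 steps counted in this class alone the correction has a median of +5.0 kcal/mol and spans +3.4 kcal/mol to +5.7 kcal/mol in four cases of five; this step's own correction lies inside that range. With the class known, add 5.0 kcal/mol to a further step's electronic reaction energy to get the one with zero-point energy, with a margin of 1.6 kcal/mol, as far as that range reaches from the median; the two margins come from how far the corrections scatter; the error of the level itself is in neither. Worked on this step, the rule by the count of molecules gives 2.8 kcal/mol; computed: 2.5 kcal/mol; 0.3 kcal/mol apart, inside the count's margin of 1.1 kcal/mol. By the class's median, -1.7 kcal/mol plus 5.0 kcal/mol, the estimate for this step is 3.3 kcal/mol: a gap of 0.8 kcal/mol to the computed 2.5 kcal/mol, inside the class's margin of 1.6 kcal/mol; of the two the rule by the count of molecules lands nearer. This step's electronic reaction energy is better taken from ωB97M-V/def2-TZVP, which on the same geometries gives -6.4 kcal/mol. With zero-point energy that makes -2.2 kcal/mol, which is downhill, not uphill.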